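A: `C=[C:12]=[C:10](C)/[N:9]=[C:2](\C)N>>C=[C:12]1[C:10](C)=[N:9][C:2]1(C)N` is the first reaction, `[H]/N=C\C(=C)/[C:7](N[NH2:4])=[N:5]\[H]>>[H]/N=C\C(=C)[C-:7](/[NH+]=[N:4]/[H])[NH2:5]` the second reaction. Which of the two has the higher barrier, the ring closure of the allenyl amidine or the hydrogen shift from nitrogen to nitrogen in the hydrazine compound, and is the answer the same in electronic energy and in free energy?

B: Begin with the chain of the first reaction, from the allene end to C2.

A: The reactant is one open chain. A terminal methylene group is doubly bonded to C12, and C12 is doubly bonded to C10. These three carbons are an allene. C10 also bears a methyl group and a single bond to N9. N9 is doubly bonded to C2, and C2 carries a methyl group and an amino group. N9, C2 and the amino nitrogen are an amidine.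

B: Name the bond that C2 makes, and what happens along the chain from C12 to C2.

A: C2-C12 forms. C10-C12 drops to a single bond, C10-N9 rises to a double bond, and C2-N9 drops to a single bond. The reacting atoms C12, C10, N9 and C2 form a ring of four atoms at the saddle point.

B: Go through the product ring group by group, starting at the methylene group.

A: The product has a ring of four atoms, three carbons and one nitrogen. C12 keeps its double bond to the methylene group, which is now exocyclic. C10 keeps its methyl group and is an imine carbon. C2 has four single bonds, to C12, to N9, to its methyl group and to its amino group. The allene and the amidine are gone. The ten bonds to hydrogen sit in the methylene group, the two methyl groups and the amino group, and they are drawn alike on both sides of the arrow.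

B: Now the groups around C7 in the second reaction.

A: Again one open chain. C7 is doubly bonded to N5, which bears one hydrogen. C7 is singly bonded to a nitrogen that bears one hydrogen and the terminal nitrogen N4, a hydrazine group on an amidine carbon. N4 has two hydrogens, one of them H4. The third neighbour of C7 is a carbon with a terminal methylene group, and that carbon carries an imine group with one hydrogen on its carbon and one on its nitrogen. There are eight bonds to hydrogen in the reactant.

B: Follow H4.

A: N4-H4 breaks. N5-H4 forms. C7-N5 drops to a single bond. In the product N5 is an amino nitrogen with two hydrogens. N4 keeps one hydrogen and is drawn doubly bonded to the middle nitrogen, which has a formal positive charge. C7 has a formal negative charge. The chain of carbons and nitrogens is joined in the product exactly the way it was in the reactant, and there is no ring.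

B: Set the amidine carbons C2 and C7 side by side, each in its own drawing.

A: Each chain holds a carbon-nitrogen double bond that ends as a single bond, and each holds a terminal methylene group that stays untouched. The ring closure makes a carbon-carbon bond, leaves every hydrogen in place and ends free of formal charges. The hydrogen shift makes a nitrogen-hydrogen bond, leaves the chain open and ends with two formal charges. The allenyl amidine has two nitrogens and two methyl groups; the hydrazine compound has four nitrogens and no methyl group. Read off the drawings, one or more of the bonds that form or break in the second reaction end at a hydrogen atom, in the first reaction none does; both start from one molecule and end as one.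

B: Go on from the open chains at C12 and at N4.

A: The level is ωB97M-V/def2-TZVP on geometries from B3LYP-D3(BJ)/def2-SVP in the gas phase throughout; each barrier is counted from the minimum at the reactant end of the path. Temperature 298.15 K; zero-point and thermal terms from a frequency calculation at B3LYP-D3(BJ)/def2-SVP. The first reaction's barrier in kcal/mol: electronic energy 30.5; with zero-point energy 29.7; enthalpy 29.4; free energy (harmonic, 1 atm) 30.1; free energy (low modes after Grimme, 1 M) 30.0. The second reaction's barrier in kcal/mol: electronic energy 31.8; with zero-point energy 28.1; enthalpy 27.8; free energy (harmonic, 1 atm) 28.5; free energy (low modes after Grimme, 1 M) 28.4.

B: One molecule stands on each side of both arrows, the ring at C2 included.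

A: Moving the standard state from 1 atm to 1 M leaves both free-energy barriers as they are: in each reaction one species goes in and one saddle point comes out. The low modes' treatment after Grimme moves the first reaction's barrier by -0.1 and the second's by -0.1 kcal/mol in the last step, apart from the standard state.

B: Return to the closure at C12 and the shift of H4.

A: Back to the ring closure against the hydrogen shift: the second reaction's barrier is the higher by 1.3 kcal/mol in electronic energy and the lower by 1.6 kcal/mol in free energy (low modes after Grimme, 1 M): the two have changed places. Where H4 moves and where carbon and nitrogen alone rebond, adding zero-point energy moves the second reaction's barrier by -3.7 and the first reaction's by -0.8 kcal/mol: the second reaction's step is the lower by 2.9 kcal/mol. Counting the bonds to hydrogen off the drawings gives ten for the allenyl amidine and eight for the hydrazine compound; the first reaction has ten modes above 2,500 cm-1 in the reactant and ten at the saddle point; the second has eight and seven; in both the first count equals the number of bonds to hydrogen atoms. N4-H4 is the bond to hydrogen that breaks; of the two zero-point steps the modes above 2,500 cm-1 give 0.0 in the first reaction and -4.8 kcal/mol in the second, 4.8 kcal/mol apart, the lower in the second reaction; all other modes together give -0.8 in the first and +1.1 kcal/mol in the second. Between the ring closure and the hydrogen shift, as in 79 of 100 pairs of this kind, the reaction with a hydrogen among the atoms whose bonds form or break has the lower zero-point step. The modes above 2,500 cm-1 are the stretches of the bonds to hydrogen; in the second reaction the hydrogen whose bond breaks has no such stretch at the saddle point, and that stretch's zero-point energy comes off the barrier.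

B: Now place the closure of C2-C12 among ring closures of its kind.

A: For the closing ring, -0.8 kcal/mol is the first reaction's zero-point step; the 2,894 reactions from one molecule with no hydrogen among the atoms whose bonds form or break, whose changing bonds close a ring of four, have a median of -1.9, with the first tenth at -3.3 and the last at -0.8 kcal/mol: it lies just at the last.

B: And the transfer of H4 from N4 to N5.

A: Among the 276 reactions from one molecule, where a hydrogen goes from nitrogen to nitrogen, the zero-point step has a median of -3.5 and its first and last tenth at -4.4 and -2.5 kcal/mol: the second reaction's, -3.7 kcal/mol, lies between these two tenths.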